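The question is which numbers can be quoted as the barrier of this hydrogen shift, and what each of them counts.

The reactant `C[C:8](=[O:4])/[CH:1]=[C:9](/C1CC1)[CH3:2]` carries three things on C8: a methyl group, the carbonyl oxygen O4 and the vinylic carbon C1. Next along the chain, C9 holds a cyclopropyl ring and the methyl carbon C2, and C2 bears the mobile hydrogen H2. As drawn, the step is `C[C:8](=[O:4])/[CH:1]=[C:9](/C1CC1)[CH3:2]>>C/[C:8]([OH:4])=[CH:1]/[C:9](C1CC1)=[CH2:2]`.

As drawn, from left to right, this step is a [1,5] sigmatropic shift of hydrogen from a methyl group, cis to the carbonyl group, to the oxygen of an enone or enal, giving a dienol.

At the hydrogen, H2-O4 forms and H2-C2 breaks. Along the heavy atoms, the drawn pattern of double and single bonds swaps: C2-C9 rises to a double bond, C1-C8 rises to a double bond, C9-C1 drops to a single bond and C8-O4 drops to a single bond.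

Two questions are open. How high is the saddle point of this one step, and how does its number change from one kind of energy to the next? Where does the product lie relative to the reactant?

Here the level is ωB97M-V/def2-TZVP//B3LYP-D3(BJ)/def2-SVP in the gas phase, energies are told in electronic energy and a barrier is measured from the reactant at its lowest located minimum, save where something else is named.

The account starts from the bare electronic energy. The calculation places the saddle point at a barrier of 29.7 kcal/mol at ωB97M-V/def2-TZVP//B3LYP-D3(BJ)/def2-SVP in the gas phase, in electronic energy, above the reactant at its lowest located minimum.

The next term is the zero-point energy. Here the same saddle point has a barrier of 27.0 kcal/mol at ωB97M-V/def2-TZVP//B3LYP-D3(BJ)/def2-SVP in the gas phase, in electronic energy with zero-point energy, above the reactant at its lowest located minimum. The shift behind that step is a separate number: going from electronic energy to electronic energy with zero-point energy at B3LYP-D3(BJ)/def2-SVP in the gas phase lowers the barrier, counted from the reactant at its lowest located minimum, by 2.7 kcal/mol.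

The enthalpy of activation is the enthalpy of the transition state minus the enthalpy of the reactant, both taken at the same temperature and pressure. For this hydrogen shift the value is a barrier of 26.3 kcal/mol at ωB97M-V/def2-TZVP//B3LYP-D3(BJ)/def2-SVP in the gas phase, in enthalpy, above the reactant at its lowest located minimum.

Free energy comes in two treatments of the low modes. The harmonic treatment gives a barrier of 28.0 kcal/mol at ωB97M-V/def2-TZVP//B3LYP-D3(BJ)/def2-SVP in the gas phase, in free energy (harmonic, 1 atm), above the reactant at its lowest located minimum. Handling the low modes after Grimme gives a barrier of 27.8 kcal/mol at ωB97M-V/def2-TZVP//B3LYP-D3(BJ)/def2-SVP in the gas phase, in free energy (low modes after Grimme, 1 atm), above the reactant at its lowest located minimum.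

The remaining choice is the standard state. The harmonic treatment at the new standard state gives a barrier of 28.0 kcal/mol at ωB97M-V/def2-TZVP//B3LYP-D3(BJ)/def2-SVP in the gas phase, in free energy (harmonic, 1 M), above the reactant at its lowest located minimum. The treatment after Grimme at that standard state gives a barrier of 27.8 kcal/mol at ωB97M-V/def2-TZVP//B3LYP-D3(BJ)/def2-SVP in the gas phase, in free energy (low modes after Grimme, 1 M), above the reactant at its lowest located minimum.

What remains is where the step leads: the dienol `[CH2:2]=[C:9](/[CH:1]=[C:8](/C)[OH:4])C1CC1`, with the former H2 on O4 and a methylene end at C2.

The step has a reaction energy of 12.5 kcal/mol at B3LYP-D3(BJ)/def2-SVP in the gas phase, in electronic energy, between the minima at the two ends of the path.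

The shift has a reaction energy of 11.5 kcal/mol at ωB97M-V/def2-TZVP//B3LYP-D3(BJ)/def2-SVP in the gas phase, in electronic energy, between the minima at the two ends of the path.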